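`O=c1o[c:2](-c2ccccc2)[cH:4][cH:7][cH:8]1.[CH:5]#[CH:6]>>O=C1O[C@@:2]2(c3ccccc3)[CH:4]=[CH:7][C@@H:8]1[CH:5]=[CH:6]2`

`O=c1o[c:2](-c2ccccc2)[cH:4][cH:7][cH:8]1.CS[C:5]#[CH:6]>>CS[C:5]1=[CH:6][C@@:2]2(c3ccccc3)OC(=O)[C@@H:8]1[CH:7]=[CH:4]2`

Read from left to right, both reactions drawn here are of one class: each is a Diels-Alder reaction of a 2-pyrone with an alkyne.

The single change between the two structures lies on C5 of the alkyne: the hydrogen member carries a hydrogen atom there, the methylthio member a methylthio group attached through sulfur. C5 gains a bond in the reaction, and the changed group stands directly on this reacting atom. C6 carries a hydrogen atom in both members. The hydrogen member's alkyne is ethyne; the methylthio member's has one terminal carbon-hydrogen bond. The other molecule is the same in both members: a pyrone, a six-membered ring of five carbons and one oxygen. A phenyl group stands on C2, which is bonded to the ring oxygen, and C8 is bonded to the carbonyl carbon. In each member two bonds form, C8-C5 and C2-C6, and no bond breaks as drawn. Within the former pyrone ring, C7-C4 rises to a double bond, and C8-C7 and C4-C2 drop to single bonds. C5-C6 changes from a triple to a double bond. Each product is a bridged bicycle with C2 and C8 as bridgeheads, joined by three bridges of two atoms each: C4 and C7, C5 and C6, and the ring oxygen with the carbonyl carbon. In the methylthio member's product, the methylthio group stands on the alkene carbon C5, which is bonded to bridgehead C8.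

At 1.0 kcal/mol or less a gap counts as too close to call; the level and the medium stay the same throughout: B3LYP-D3(BJ)/def2-SVP, in the gas phase; for either member a barrier is the height above the separated molecules; each structure is optimised at B3LYP-D3(BJ)/def2-SVP, and the harmonic frequencies are computed on it at the same level; the free energies are for 298.15 K, each molecule taken as an ideal gas at 1 atm; two freely moving molecules have become one body at the saddle point, which trades translation and rotation for vibration, and the free energy counts this trade where the electronic energy does not. The hydrogen member comes to a barrier of 19.8 kcal/mol in electronic energy, the methylthio member to one of 19.4 kcal/mol: 0.4 kcal/mol apart, and so too close to call. In free energy one finds a barrier of 32.0 kcal/mol for the hydrogen member and of 33.8 kcal/mol for the methylthio member: the two lie 1.8 kcal/mol apart, and the hydrogen member has the lower barrier. With the change of the kind of energy the hydrogen member's barrier moves by +12.2 kcal/mol and the methylthio member's by +14.4 kcal/mol; the gap between the two, counted as the methylthio member's barrier less the hydrogen member's, changes from -0.4 kcal/mol to +1.8 kcal/mol, by 2.2 kcal/mol. For the 533 pairs counted in this class, which 315 reactions make up, barriers move by 13.3 kcal/mol in the median, gaps by 0.6 kcal/mol, each taken without its sign; in eight of ten pairs the gap moves by 1.9 kcal/mol at most; of the 344 pairs whose gap is called in electronic energy, the order is kept in free energy by 265, turned round by 4 and too close to call for 75; this pair is one of those counted. Turning to a further pair of the class, the gap in free energy is estimated as the gap in electronic energy, plus or minus 1.9 kcal/mol in eight cases of ten; the barriers themselves move at least twice as far: 13.3 kcal/mol in the median against 0.6 kcal/mol; these numbers leave aside how near the harmonic treatment comes to the truth. Here the gap moves by 2.2 kcal/mol and so lies beyond the 1.9 kcal/mol that eight of ten keep; and an order that cannot be called in electronic energy is called in free energy: the lower barrier is the hydrogen member's.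

How often such an estimate holds was counted on some computed cases of the class; for further cases it may hold less often.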